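The question: how high is the barrier of the step `[CH2:9]=[CH2:8].C=N[CH:1](N)[C:5]#[C:6]C>>C=N[C:1](N)=[C:5]=[C:6](C)[CH2:8][CH3:9]` at each level of theory applied to its saddle point? Two bonds form, C9-H1 and C8-C6, and one breaks, C1-H1. C1-C5 rises to a double bond and C8-C9 drops to a single bond. C5-C6, triple as drawn in the reactant, is double in the product. In the reactant, C1 carries H1, an amino group, the imine nitrogen and the alkyne carbon C5, and C6 carries a methyl group. H1 passes from C1 to C9 of the ethylene, while C8 attaches to C6. The product is an allene, C1=C5=C6, with an ethyl group on C6. At the saddle point the reacting atoms C1, C5, C6, C8, C9 and H1 form a ring of six atoms. This saddle point and the minima on both sides were optimised at B3LYP-D3(BJ)/def2-SVP, and every other level is a single point on those structures. Two questions are open. How high is the barrier at the level of the optimisation? How far does the number differ at the other levels? What follows is electronic energy at B3LYP-D3(BJ)/def2-SVP in the gas phase wherever nothing else is named, with each barrier counted from the separated molecules. For this step the calculation gives a barrier in electronic energy above the separated molecules at B3LYP-D3(BJ)/def2-SVP in the gas phase that comes to 22.4 kcal/mol. The next level keeps the basis set and leaves out the dispersion term. A single point on the same structures returns a barrier in electronic energy above the separated molecules at B3LYP/def2-SVP//B3LYP-D3(BJ)/def2-SVP in the gas phase that comes to 28.9 kcal/mol. At B3LYP-D3(BJ)/def2-SVP, in electronic energy, the D3(BJ) dispersion term lowers the barrier, counted from the separated molecules, by 6.4 kcal/mol. The remaining level differs in both functional and basis set. Its single point on the same structures returns a barrier in electronic energy above the separated molecules at M06-2X/def2-TZVP//B3LYP-D3(BJ)/def2-SVP in the gas phase that comes to 30.2 kcal/mol. Set against B3LYP-D3(BJ)/def2-SVP, M06-2X/def2-TZVP//B3LYP-D3(BJ)/def2-SVP raises the barrier, counted from the separated molecules, by 7.8 kcal/mol, both in electronic energy in the gas phase.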